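Notes to self, the reaction as drawn: `[CH2:3]=[S+:5][O-:7].C[C:9]#[C:2]c1ccc([N+](=O)[O-])cc1>>C[C:9]1=[C:2](c2ccc([N+](=O)[O-])cc2)[O:7][S:5][CH2:3]1`.

Start with what sits on the reacting atoms. In the smaller molecule, C3 is a plain methylene end, carrying two hydrogens and double-bonded to S5. S5 bears the formal plus charge. O7 is a terminal oxygen, single-bonded to S5, and it bears the formal minus charge. So this molecule offers a chain of three atoms, with carbon at one end, oxygen at the other and sulfur in the middle.

The other molecule is an alkyne with two different ends. C9 bears a methyl group. C2 bears a benzene ring, and the nitro group stands para to C2 on that ring. Neither the methyl group nor the nitro group is among the reacting atoms.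

Both the chain and the triple bond have two different ends, so two ways of joining them can be drawn. The product as drawn has C3 joined to C9 and O7 joined to C2: the methylene carbon goes to the carbon with the methyl group, and the oxygen goes to the carbon with the aryl ring.

Now the bond changes. Two bonds form, C3-C9 and O7-C2. C3-S5 drops to a single bond, and C9-C2 drops to a double bond. S5-O7 is drawn as a single bond on both sides. The product is a ring of five atoms, running C3, S5, O7, C2, C9, with one carbon-carbon double bond in it. C3 is now a methylene group between S5 and C9. The formal charges on S5 and O7 are gone from the drawing, and the nitro group looks the same on both sides.

All of this happens in one step, through a saddle point at which the reacting atoms form a ring of five atoms.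

No structure was relaxed in a solvent: each number there rests on single points at the gas-phase geometries and is set against the gas phase; energies are electronic, at B3LYP-D3(BJ)/def2-SVP, the barrier counted from the complex of the two partners; 0.5 kcal/mol or less counts as about the same.

For this addition the calculation finds a barrier of 19.3 kcal/mol in the gas phase.

The conductor-like model lowers the barrier by 0.3 kcal/mol in acetonitrile and lowers it by 0.1 kcal/mol in toluene: both count as about the same as in the gas phase.

SMD lowers the barrier by 1.1 kcal/mol in acetonitrile and lowers it by 0.8 kcal/mol in toluene.

Between the conductor-like model and SMD the barrier differs most for acetonitrile: by 0.8 kcal/mol, SMD's being the lower.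

By charge is meant the IAO charge.

The labelled atoms are the methylene carbon C3, the sulfur S5 and the oxygen O7 of the chain, and the alkyne carbons C9 and C2; at them C3-C9 and O7-C2 form, C3-S5 drops to a single bond and C9-C2 drops to a double bond.

Signs aside, the labelled atoms bear 0.42 e less charge at the transition state than at the reactant end of the path.

Of every 100 steps computed alike whose labelled atoms bear over 0.10 e less charge, signs aside, at the transition state, acetonitrile in the conductor-like model lowers the barrier in 31, leaves it about the same in 35 and raises it in 34: this step is one of the 35 with about the same barrier; in SMD acetonitrile lowers this step's barrier. On the same geometries the more reliable ωB97M-V/def2-TZVP gives this step a gas-phase barrier of 27.0 kcal/mol.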